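Study notes, starting from the drawing: `c1cncc(C[C:2]#[CH:3])c1.C[S:8][OH:6]>>C[S@@:8](/[CH:3]=[CH:2]/Cc1cccnc1)=[O:6]`. In the alkyne, C3 is the terminal carbon and carries one hydrogen, and C2 carries a methylene group joined to a pyridine ring, at a ring carbon separated from the ring nitrogen by one further carbon. In the other molecule, S8 carries a methyl group and is singly bonded to O6, and O6 carries H6. The step drawn here, read from left to right, is a syn addition of a sulfenic acid to an alkyne over five centres, giving the vinyl sulfoxide. Two bonds form and one breaks. O6-H6 breaks, and H6 goes to the internal alkyne carbon as C2-H6 forms. C3-S8 forms at the terminal carbon. The product has a carbon-carbon double bond, drawn E, where the alkyne had its triple bond: C2 now bears the former H6 and the methylene group, and C3 bears S8 and its original hydrogen. S8 is a stereocentre as drawn, with the methyl group, C3 and O6 around it, and O6, with no hydrogen left, stands doubly bonded to S8. Harmonic frequencies, geometries and energies all come from B3LYP-D3(BJ)/def2-SVP, gas phase; both barriers are heights above the separated molecules; throughout this class two molecules meet at the saddle point. At absolute zero the vibrations still hold energy, the zero-point energy; its change up to the saddle point corrects the electronic barrier. The correction of -1.1 kcal/mol carries this step's electronic barrier, 9.5 kcal/mol, to the barrier with zero-point energy, 8.4 kcal/mol. Four in five of 338 counted steps of the class show a correction from -1.6 kcal/mol to -0.7 kcal/mol, median -1.3 kcal/mol; this step's correction lies inside that range. On a further step of the class take 1.3 kcal/mol off the electronic barrier and keep a margin of 0.6 kcal/mol: that held in at least four of five counted steps. Here: 8.2 kcal/mol with the median correction, 8.4 kcal/mol by the calculation: 0.2 kcal/mol apart, inside the margin.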